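What barrier does the step below have in two kinds of calculation, where does the step stand among its class, and what allowance belongs on a next step of that class? In `CC(C)O[c:10]1[n:11][n:4][cH:6][n:2][n:3]1.C[C:1]#[CH:8]>>CC(C)O[C@@:10]12[N:11]=[N:4][C@@H:6]([N:2]=[N:3]1)[C:1](C)=[CH:8]2`, C10 bears an isopropoxy group through its oxygen and C6 bears a hydrogen, while C1 bears a methyl group and C8 a hydrogen. As drawn, from left to right, this step is a Diels-Alder reaction of an azine with an alkyne. The azine `CC(C)O[c:10]1[n:11][n:4][cH:6][n:2][n:3]1` is a six-membered ring of two carbons and four nitrogens: C10 and C6 stand opposite each other, with N3 and N11 beside C10 and with N2 and N4 beside C6. The alkyne `[CH:8]#[C:1]C` is propyne, with its triple bond between C1 and C8. Two bonds form, C10-C8 and C6-C1. N3-N2 and N11-N4 rise to double bonds, C10-N3, C10-N11, N2-C6 and N4-C6 drop to single bonds, and C8-C1 is a double bond in the product. In the product `C[C:1]1=[CH:8][C@:10]2(OC(C)C)[N:11]=[N:4][C@H:6]1[N:2]=[N:3]2`, C10 and C6 are bridgeheads linked by three two-atom bridges; C10 now bears the isopropoxy group, N3, N11 and C8, and C6 its hydrogen, N2, N4 and C1. Counted from the separated molecules: electronic energies, gas phase, geometries from B3LYP-D3(BJ)/def2-SVP throughout. From B3LYP-D3(BJ)/def2-SVP to ωB97M-V/def2-TZVP this step's barrier goes from 16.4 kcal/mol to 19.9 kcal/mol: by +3.5 kcal/mol. In its class 182 steps are computed alike, median move +4.5 kcal/mol; eight of ten of those steps lie between +3.6 kcal/mol and +5.9 kcal/mol: this step lies under the lower end of that span. For a next step computed alike, put the ωB97M-V/def2-TZVP barrier at the B3LYP-D3(BJ)/def2-SVP barrier plus the class's median, allowance 1.4 kcal/mol: among the steps counted the allowance covered eight of ten or more. This step's own two misses: 3.5 kcal/mol with nothing added, 1.0 kcal/mol with the median added (20.9 kcal/mol against 19.9 kcal/mol); the second is within the allowance; the allowance is the longer of the span's two sides from the median, so a step beyond the end nearer the median can still lie within the allowance. This step is one of the 182 steps counted.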